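`Cc1ccc([C:7]#[N+:6][CH-:8]/[CH:9]=[CH:3]\[CH3:4])cc1`

The bonds to be made and broken are H4-C7 and H4-C4, and you find them in this reaction: `Cc1ccc([C:7]#[N+:6][CH-:8]/[CH:9]=[CH:3]\[CH3:4])cc1>>Cc1ccc(/[CH:7]=[N:6]/[CH:8]=[CH:9]\[CH:3]=[CH2:4])cc1`. As drawn, from left to right, this step is a [1,6] shift of hydrogen from a methyl group, cis to the dipole on the far carbon of the vinyl group, to the nitrile carbon of a C-vinyl nitrile ylide, giving a 2-azatriene. What is the reactant? A para-tolyl group stands on C7, and C7 is triply bonded to N6, which carries the formal positive charge. Next to N6 comes C8, with one hydrogen and the formal negative charge. From C8 the chain runs to C9, which is double-bonded to C3, and ends in the methyl carbon C4. Where does H4 go? H4 passes from C4 to C7: H4-C4 breaks and H4-C7 forms. C4 is left with two hydrogens, as a methylene end. C7 carries the former H4 and the para-tolyl group, and its bond to N6 is a double bond in the product. What happens along the chain? C4-C3 rises to a double bond, C3-C9 drops to a single bond and C9-C8 rises to a double bond. And the formal charges? The product has none on N6 or C8. The geometries are those optimised in the gas phase, and a solvent model enters by single-point energies on them; each barrier stands above the reactant at its lowest located minimum; every barrier here is an electronic energy at B3LYP-D3(BJ)/def2-SVP. For this step a barrier of 10.5 kcal/mol in the gas phase stands beside one of 10.9 kcal/mol in a conductor-like polarizable continuum model of toluene: a change of +0.4 kcal/mol. Looking at all 166 counted steps of this class, a median shift of +0.6 kcal/mol is found, and a span of +0.4 kcal/mol to +0.8 kcal/mol for eight of ten; this step, itself counted, lies at the lower edge of that span. Where a further step of this class comes in, the estimate of the barrier in the conductor-like model of toluene is the value in the gas phase plus 0.6 kcal/mol; the margin that goes with the estimate is 0.2 kcal/mol, the farthest that the span runs from its median; the margin tells how well the one medium's barrier can stand in for the other's, nothing on the continuum model's accuracy. Taking this step as the case, 10.5 kcal/mol plus 0.6 kcal/mol is 11.1 kcal/mol, and the calculation in the conductor-like model of toluene has 10.9 kcal/mol, a distance of 0.2 kcal/mol, inside the margin; had nothing been added, 0.4 kcal/mol would lie between the two.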